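`C[C@@:4]12[C@H](C(=O)C(F)(F)F)C[C@@H:8]([N:2]=[N:3]1)[N:6]=[N:5]2>>C[C:4]1=[N:3][N:2]=[CH:8]C[C@H]1C(=O)C(F)(F)F.[N:6]#[N:5]`

`COC(=O)[C@@H]1C[C@H:8]2[N:2]=[N:3][C@:4]1(C)[N:5]=[N:6]2>>COC(=O)[C@@H]1C[CH:8]=[N:2][N:3]=[C:4]1C.[N:6]#[N:5]`

The two reactions shown share their class: either one, taken from left to right as drawn, is a retro-Diels-Alder loss of dinitrogen from the bridged adduct of an azine and an alkene or allene.

Same atom labels in both reactions, and the same frame on the left-hand side: a bridged bicycle with C4 and C8 as bridgeheads. C4 carries a methyl group, C8 a hydrogen. Three two-atom bridges link the bridgeheads: N3 with N2, N5 with N6, and a carbon bridge made of a methine carbon bonded to C4 and a methylene carbon bonded to C8.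

The right-hand side of each reaction is two molecules. One is a six-membered ring of four carbons and two nitrogens. The other is dinitrogen, made up of N5 and N6.

C4-N5 and N6-C8 break. C4-N3 rises to a double bond, C8-N2 rises to a double bond, and N5-N6 rises to a triple bond. N2-N3 drops to a single bond.

The one group changed is the substituent on the methine carbon: in the trifluoroacetyl member a carbonyl carrying a trifluoromethyl group, in the methoxycarbonyl member a carbonyl carrying a methoxy group. On the left-hand side the group stands next to C4, an atom whose bonds change, and the methylene carbon lies between the group's carbon and C8. On the right-hand side it keeps that place: on the ring carbon bonded to C4, with the methylene carbon between that ring carbon and C8.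

Both reaction energies are defined alike: the difference between the separate, relaxed molecules of the two sides, with the left-hand side subtracted; reaction energies are ranked with their signs, the more negative being the lower, and not ranked at 1.0 kcal/mol or less apart; only the level changes; the reaction energies stay electronic and in the gas phase; at neither level is a structure relaxed again: reactants and products stand as optimised at B3LYP-D3(BJ)/def2-SVP.

The trifluoroacetyl member has a reaction energy of -40.0 kcal/mol at B3LYP/def2-SVP, the methoxycarbonyl member one of -39.0 kcal/mol: too close to call, the difference being 1.0 kcal/mol.

The reaction energies at B3LYP-D3(BJ)/def2-SVP are -34.8 kcal/mol (the trifluoroacetyl member) and -33.6 kcal/mol (the methoxycarbonyl member); the trifluoroacetyl member's reaction energy is the lower of the two, by 1.2 kcal/mol.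

Subtracting the trifluoroacetyl member's reaction energy from the methoxycarbonyl member's gives the energy of a formal exchange: the methoxycarbonyl member's reaction forwards, the trifluoroacetyl member's backwards.

The shifts from B3LYP/def2-SVP to B3LYP-D3(BJ)/def2-SVP are +5.2 kcal/mol (the trifluoroacetyl member) and +5.4 kcal/mol (the methoxycarbonyl member); the difference was +1.0 kcal/mol and becomes +1.2 kcal/mol: a change of 0.2 kcal/mol.

The count for this class covers 416 pairs built from 385 reactions: 0.3 kcal/mol is the median size of a difference's change, 5.3 kcal/mol that of a reaction energy's shift; in eight pairs out of ten the change is 0.6 kcal/mol or less; a lower member is named at B3LYP/def2-SVP in 199 pairs; at B3LYP-D3(BJ)/def2-SVP that member stays lower in 170, gives way in none, and the call is too close in 29; the pairs counted for the class include this pair.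

On a further pair from this class, estimate the difference at B3LYP-D3(BJ)/def2-SVP by the one at B3LYP/def2-SVP; eight times out of ten the two lie within 0.6 kcal/mol; the ranking is kept in 170 of 199 ranked pairs; for a single reaction energy the median shift is 5.3 kcal/mol: at least twice a difference's 0.3 kcal/mol; the 0.6 kcal/mol reflects how the differences scatter, not how accurate either level is.

This pair: a change of 0.2 kcal/mol in the difference, within the 0.6 kcal/mol that covers eight pairs in ten; the call is too close at B3LYP/def2-SVP; at B3LYP-D3(BJ)/def2-SVP the lower reaction energy belongs to the trifluoroacetyl member.

How often such an estimate holds was counted on some computed cases of the class; for further cases it may hold less often.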